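On seeing `COC[C@@H:7]1[CH:3]=[CH:5][CH2:2][S:4]1(=O)=O`, the forecaster thought at once of a ring that throws out its sulfur dioxide in a single pericyclic event. The drawn structures say this much to anyone. The starting material is a five-membered ring holding one sulfur atom, which carries two oxygen atoms, and one carbon-carbon double bond. The two ring carbons next to sulfur are C7 and C2. C7 bears the methoxymethyl side chain, while C2 is a plain methylene. On the product side stand the open diene `[CH2:2]=[CH:5]/[CH:3]=[CH:7]/COC` and the small molecule `O=[S:4]=O`. To get there, C7-S4 breaks and C2-S4 breaks. C7-C3 rises to a double bond, and C5-C2 rises to a double bond. C3-C5 drops to a single bond.

On the height of the climb, the forecaster reasoned that two fairly weak bonds to sulfur have to be given up in a ring that offers scant help of its own. It thought that the conjugation won in the diene and the release of a stable small molecule would ease the way. The forecaster judged that rings of this sort need heating before they fall apart, and it expected a barrier to suit. The side chain on C7 was thought to steady the character developing at that carbon, so the barrier should sit slightly under that of the unsubstituted ring.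

The same thought shaped the geometry. The forecaster assumed that the substituted carbon would let go of sulfur somewhat sooner than the methylene carbon. It started from an ordinary single-bond length between carbon and sulfur and expected both bonds to be stretched by the amount usual for such a saddle point. The bond C7-S4 should then be the longer of the two and C2-S4 the shorter. As to the look of the saddle point, the forecaster argued that the bonds would be stretched a good deal while the diene would still be unfinished and the energy rise large. It concluded that the transition state should be central.

Now to the calculation, beginning with the geometry. The optimised ring starts out with a C7-S4 distance of 1.86 Å at the reactant end of the path and a C2-S4 distance of 1.84 Å. On the substituted side, the saddle point shows a C7-S4 distance of 2.31 Å at the transition state. For this bond, the forecast of 2.45 Å for C7-S4 was 0.14 Å too long, which counts as a hit. On the methylene side, the same structure has a C2-S4 distance of 2.34 Å. The forecast of 2.35 Å for C2-S4 was 0.01 Å too long, which counts as a hit.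

Lengths are one way of asking how much of each bond is left, and bond orders are another. A word on terms: by bond order is meant the Wiberg bond order in the IAO basis, by charge the IAO charge, at B3LYP-D3(BJ)/def2-SVP. At the two bonds to sulfur, the bond order of C7-S4 at the transition state, 0.33, and that of C2-S4, 0.34, are about the same. The carbon chain at that point carries a C7-C3 bond order of 1.37 at the transition state, a C5-C2 bond order of 1.40 and a C3-C5 bond order of 1.49. Counted as progress, C7-S4 has made 54% of its change in bond order, and C2-S4 has made 55% of its change in bond order. Followed over its whole course, along the path C2-S4 and C7-S4 change together. Where does that place the saddle point between ring and fragments? Here the blind forecast that the transition state would be central holds: the saddle point is central.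

What remains is the energy. The convention is this: unless something else is named, an energy here is an electronic energy with zero-point energy at ωB97M-V/def2-TZVP on geometries from B3LYP-D3(BJ)/def2-SVP in the gas phase, and a barrier is counted from the minimum at the reactant end of the path. From ring to diene and sulfur dioxide, the calculation finds a reaction energy of 7.7 kcal/mol in electronic energy with zero-point energy between the minima at the two ends of the path at ωB97M-V/def2-TZVP//B3LYP-D3(BJ)/def2-SVP in the gas phase. A surrounding medium was tried as well: going from the gas phase to the SMD (solvation model based on density) continuum model of toluene at B3LYP-D3(BJ)/def2-SVP, in electronic energy, moves the barrier, counted from the reactant at its lowest located minimum, by 0.1 kcal/mol, which counts as about the same. The choice of functional is another matter. One of the other methods tried gives a barrier in electronic energy with zero-point energy above the minimum at the reactant end of the path at B3LYP-D3(BJ)/def2-SVP in the gas phase that comes to 17.7 kcal/mol. A second yields a barrier in electronic energy with zero-point energy above the minimum at the reactant end of the path at M06-2X/6-311+G(d,p)//B3LYP-D3(BJ)/def2-SVP in the gas phase that comes to 25.8 kcal/mol. The reference method arrives at a barrier in electronic energy with zero-point energy above the minimum at the reactant end of the path at ωB97M-V/def2-TZVP//B3LYP-D3(BJ)/def2-SVP in the gas phase that comes to 30.5 kcal/mol. Against that figure, the blind forecast of 32.0 kcal/mol for the barrier in electronic energy with zero-point energy above the minimum at the reactant end of the path at ωB97M-V/def2-TZVP//B3LYP-D3(BJ)/def2-SVP in the gas phase was 1.5 kcal/mol too high, which counts as a hit.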